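How high is the barrier of the step drawn below?

The reaction, with its reacting atoms labelled, is `C(CC1(CC1)N[c:5]1c2c(nc(OC)[cH:8]1)cccn2)CN.[CH3:1]>>c12c(=N[C]([C@@H:8]([C:5]=1NC1(CC1)CCCN)[CH3:1])OC)cccn2`.

What happens here is an attack of a small carbon radical at a ring carbon of a six-membered aromatic ring.

Which bonds change? One bond forms, C8-C1, between the ring carbon C8 and the carbon of the methyl radical. No bond breaks. In the substrate C8 carries one hydrogen; in the product it carries that hydrogen and the methyl group. The ring bond C8-C5 becomes single.

Which groups stand beside the reacting carbon? One neighbour of C8 is C5, which bears a nitrogen. That nitrogen is joined to a cyclopropane carbon that also carries an aminopropyl chain. The other neighbour of C8 is the ring carbon with the methoxy group, and in the product this carbon is drawn as the radical centre.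

How long are the two bonds at the saddle point? The calculation yields C8-C1 measuring 2.24 Å at the saddle point and C8-C5 measuring 1.40 Å at the saddle point.

What do the two sides of the step show for comparison? For the ring bond, the flanking pictures give C8-C5 measuring 1.37 Å at the reactant end of the path and C8-C5 measuring 1.49 Å at the end of the path. The methyl carbon is bound to the ring with C8-C1 measuring 1.55 Å at the product end of the path.

Now the energies: barriers start from the isolated molecules, as gas-phase free energy (298 K, 1 atm, low modes treated after Grimme).

The neural network potential OrbMol v2 provided the geometries and energies.

So how high is the step? The calculation yields a barrier of 17.4 kcal/mol. The path was traced from a single initial conformer.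

And how do the two sides compare? The step comes out with a reaction energy of -8.3 kcal/mol between the isolated, relaxed molecules of the two sides. The potential imitates ωB97M-V with def2-TZVPD. A shift fitted to DFT on steps of this kind raised the energy of the separated reactants by four tenths of a kcal/mol.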